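How do I work through this step from its structures, and what becomes of its barrier from one calculation to the other?

Read the groups straight off the drawing, `C[S@:7](=[O:6])[C:5](C)(C)[CH3:8]>>C[S:7][OH:6].C[C:5](C)=[CH2:8]`. Sulfur S7 carries a methyl group, the doubly bound oxygen O6 and the quaternary carbon C5, and the drawing marks a fixed configuration at S7. C5 carries two further methyl groups and the methyl carbon C8, so the carbon group on sulfur is a tert-butyl group. C8 bears three hydrogens, and H8 is the one that moves. All three species are drawn neutral, with formal charges on none of their atoms.

As drawn, from left to right, this step is a sulfoxide syn elimination.

One molecule stands on the left and two stand on the right. Now follow H8, which starts on C8 and ends on O6. These two atoms are not bonded to each other in the reactant: the chain between them runs from C8 through C5 and S7 to O6, and each link of that chain changes as drawn. Two bonds break, H8-C8 and C5-S7, and H8-O6 forms. C8-C5 rises to a double bond. The four-carbon fragment comes away as `[CH2:8]=[C:5](C)C`, where C5 keeps its two methyl groups and C8 is now a methylene end. The sulfur fragment comes away as `C[S:7][OH:6]`, a sulfenic acid: S7 keeps its methyl group, its link to O6 is drawn single, and O6 bears the former H8. The configuration marked at S7 is gone from the drawing of this product.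

Both barriers are electronic energies in the gas phase, counted from the reactant at its lowest located minimum, on geometries from B3LYP-D3(BJ)/def2-SVP. +12.7 kcal/mol: by so much this step's barrier moves from B3LYP-D3(BJ)/def2-SVP, 22.4 kcal/mol, to ωB97M-V/def2-TZVP, 35.1 kcal/mol. Eight of ten of the 35 steps of its class computed alike show a move between +10.6 kcal/mol and +13.9 kcal/mol, with a median of +12.0 kcal/mol: this step lies inside that span. For a next step of this class computed alike: add the class's median to the barrier at B3LYP-D3(BJ)/def2-SVP and allow for 1.9 kcal/mol: in eight of ten or more of these steps the sum lay that near the barrier at ωB97M-V/def2-TZVP. For this step the sum is 34.4 kcal/mol and the barrier at ωB97M-V/def2-TZVP 35.1 kcal/mol: 0.7 kcal/mol apart, within the allowance; without the median added the miss is 12.7 kcal/mol; this step is itself among the 35 steps counted.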